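The question is which bonds change in `C=C[C:1](=O)[CH:3](C)[N:2]=[O:4]>>C=C[C:1](=O)/[N+:2]([O-:4])=[CH:3]/C`, how the barrier of this step differs between two kinds of calculation, and what to allow for on a next step of its class. In the reactant, C3 carries a methyl group, a hydrogen, the nitroso nitrogen N2, double-bonded to O4, and the carbonyl carbon C1, which also bears a vinyl group. The class of this step gathers steps that start from one molecule, drawn from a public data set and recomputed alike, in each of which, as here, a carbon-nitrogen bond forms, a carbon-carbon bond breaks, a carbon-nitrogen single bond becomes a double bond and a nitrogen-oxygen double bond becomes a single bond. The class takes in which changing bonds share an atom and leaves out all else in a structure; in size the members go up to 9 non-hydrogen atoms. Here the carbon that leaves C3 is the acyl carbon C1, with its carbonyl oxygen and vinyl group attached, and the atom that receives it is N2, the neighbour of C3 in the reactant. C3-C1 breaks and C1-N2 forms, which carries the acyl group from carbon to nitrogen across one bond. N2-O4 drops to a single bond and C3-N2 rises to a double bond. Three of the four labelled atoms form a ring at the saddle point, and the remaining one lies outside it. The product `C=C[C:1](=O)/[N+:2]([O-:4])=[CH:3]/C` is a nitrone: N2 now bears C1, O4 and a double bond to C3, with a formal positive charge on N2 and a formal negative charge on O4. Electronic energies in the gas phase, barriers from the minimum at the reactant end of the path; both levels on geometries from B3LYP-D3(BJ)/def2-SVP. This step's barrier is 28.9 kcal/mol at B3LYP-D3(BJ)/def2-SVP and 34.1 kcal/mol at ωB97M-V/def2-TZVP: it moves by +5.2 kcal/mol. In its class, 33 steps computed alike, the same change comes to +4.0 kcal/mol in the median and to between +2.6 kcal/mol and +5.7 kcal/mol in eight of ten: this step lies inside that span. The barrier at ωB97M-V/def2-TZVP of a next step computed alike is estimated by its barrier at B3LYP-D3(BJ)/def2-SVP with the class's median added, give or take 1.7 kcal/mol: it held in eight of ten or more of these steps. On this step itself the barrier at B3LYP-D3(BJ)/def2-SVP lies 5.2 kcal/mol from the one at ωB97M-V/def2-TZVP; the median added brings it to 32.9 kcal/mol, 1.2 kcal/mol away: within the allowance. This step belongs to the 33 steps counted.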